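`C[Si](C)(C)[C@H:9]1[CH:7]=[CH:3][O:4]1`

O4-C9 has to break. In the same step O4-C3 rises to a double bond, C7-C9 rises to a double bond, and C3-C7 drops to a single bond. The whole event is the opening of a four-membered ring into an open chain with a carbonyl group at its end.

Two such reactions stand side by side, and they differ in the group on C9 alone. The trimethylsilyl member starts from `C[Si](C)(C)[C@H:9]1[CH:7]=[CH:3][O:4]1`, the methoxy member from `CO[C@@H:9]1[CH:7]=[CH:3][O:4]1`. C9 is one end of the breaking bond O4-C9 and one end of C7-C9 as well. The group stands directly on a reacting atom. What does exchanging it do to the barrier? What happens to the breaking bond at the transition state? And where does each step end?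

The barrier comes first. The level is ωB97M-V/def2-TZVP//B3LYP-D3(BJ)/def2-SVP in the gas phase and the energies are given in electronic energy, unless something else is named; a barrier is counted from the reactant at its lowest located minimum. Going from the trimethylsilyl member to the methoxy member lowers the barrier in electronic energy above the reactant at its lowest located minimum at ωB97M-V/def2-TZVP//B3LYP-D3(BJ)/def2-SVP in the gas phase by 15.1 kcal/mol, from 28.3 kcal/mol to 13.2 kcal/mol.

Now the transition states. C9 carries the varied group, and O4-C9 is the bond to look at. How far has it come in each member? The bond orders are of Wiberg's kind, in the IAO basis, at B3LYP-D3(BJ)/def2-SVP. In the calculation, the share of its change in bond order that O4-C9 has made at the transition state of the methoxy member, 51%, is larger than that at the transition state of the trimethylsilyl member, 45%.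

How long is that bond at the two saddle points? The optimised structures have O4-C9 at 2.00 Å at the transition state of the trimethylsilyl member and O4-C9 at 1.97 Å at the transition state of the methoxy member.

Where does each transition state stand along its path? Here, the transition state is central in both members.

Where does each step end? Each open chain keeps the group of its reactant. The reaction energy in electronic energy between the separate, relaxed molecules of the two sides at ωB97M-V/def2-TZVP//B3LYP-D3(BJ)/def2-SVP in the gas phase for the trimethylsilyl member, -27.5 kcal/mol, and that for the methoxy member, -27.3 kcal/mol, are about the same.

And the two barriers at the level that gave the geometries? The barrier in electronic energy above the reactant at its lowest located minimum at B3LYP-D3(BJ)/def2-SVP in the gas phase for the methoxy member, 10.3 kcal/mol, is lower than that for the trimethylsilyl member, 25.4 kcal/mol.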